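Look at the drawing with me, and read the groups off it before anything else: `O(C)C(=O)[C@@]12[C@@](CC[C@H]1C)([C@@H]([C@@]([CH:7]=[CH2:3])(CC2=O)O)C)C.C1CCCCC1[C:9]#[N+:4][O-:1]>>[C@@]12(C(=O)C[C@](O)([C@H:7]3[CH2:3][C:9](C4CCCCC4)=[N:4][O:1]3)[C@@H](C)[C@@]2(CC[C@H]1C)C)C(OC)=O`. In the substrate the vinyl group has a bare methylene end, C3, and an inner carbon, C7. What sits next to C7? A ring carbon that bears a hydroxyl group and carries no hydrogen. In the cyclohexyl nitrile oxide, C9 bears the cyclohexyl ring and is joined to N4, and N4 is joined to O1.

This is a cycloaddition of a nitrile oxide to a terminal alkene.

Which bonds have to form? C3-C9 and C7-O1 form, and no bond breaks outright. C3-C7 falls to a single bond, and C9-N4 drops to a double bond. N4-O1 is drawn single on both sides. The product carries a new five-membered ring with one oxygen and one nitrogen in it.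

What would you expect at the transition state from the structures alone? The forecaster expected C3-C9 to be the shorter of the two contacts. It reasoned that carbon-carbon bonding would be the main driving interaction and that the terminal carbon would be open to approach. The forecaster expected C7-O1 to be the longer contact. It reasoned that the quaternary carbinol centre on C7 would hinder O1 and that oxygen would interact at longer range. The forecaster reasoned that the hydroxyl group would offer O1 a weak stabilising contact, and that the large substrate would add attractive contact with the cyclohexyl ring. It expected these gains to lower the barrier, and it expected the surroundings of C7 to offset part of them.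

Now to the calculation. The saddle point shows C3-C9 at 2.19 Å and C7-O1 at 2.27 Å. The finished ring has C3-C9 of length 1.51 Å at the path's end and C7-O1 measuring 1.45 Å at the product end of the path. The blind guess of 2.25 Å for C3-C9 in the transition state turned out 0.06 Å too long. On the oxygen side, the guess of 2.40 Å for C7-O1 was 0.13 Å too long.

How much bonding do those distances carry? GFN2-xTB supplied the Wiberg bond orders and the charges. The two new contacts show a bond order of 0.26 for C3-C9 in the transition state and a bond order of 0.19 for C7-O1. And the bonds inside the two reactants? The same structure has a bond order of 1.69 for C3-C7 at the saddle point, a bond order of 2.12 for C9-N4 and a bond order of 1.33 for N4-O1.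

Which partner gives charge? The substrate has given up electron density at the transition state, and the cyclohexyl nitrile oxide has taken up electron density at the transition state.

Now, how high is the climb? Numbers mean gas-phase electronic energy, measured from the isolated molecules. The energies and coordinates were taken from a neural network potential named OrbMol v2. The potential approximates ωB97M-V with def2-TZVPD. A small network trained on related steps at the potential's target DFT level corrected both geometries and energies. The calculation arrives at an activation barrier of 5.6 kcal/mol. The blind guess of 9.0 kcal/mol for the barrier lay 3.4 kcal/mol too high. The barrier comes from one initial conformer.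

And how do the two sides of the step compare? You have an energy of reaction of -55.3 kcal/mol between the isolated, relaxed molecules of both sides. A hydrogen bond that is not drawn joins a hydroxyl hydrogen to O1 at all three points.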